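What could the forecaster see? The structures, the bonds that change, the level and the medium. What lay beyond its sight? Every number of the calculation.

The drawing comes before anything else: `c1ccc(O[C:5](=[CH2:9])[CH2:6][S:8][C:4]#[N:7])cc1>>c1ccc(O[C:5]([CH2:9][N:7]=[C:4]=[S:8])=[CH2:6])cc1`. As drawn, from left to right, this step is a [3,3]-sigmatropic rearrangement of an allylic cyanate or thiocyanate to an isocyanate or isothiocyanate.

What can be read off it? In the reactant a phenoxy group stands on C5, C5 carries a double bond to the methylene end C9, and the other methylene, C6, holds S8. S8 is joined to C4, and C4 is joined to N7 by a triple bond. On the product side N7 stands on C9. Two bonds are at stake: N7-C9 forms and S8-C6 breaks. C5-C9 drops to a single bond and C6-C5 rises to a double bond. N7-C4 is drawn triple on the left and double on the right, and C4-S8 rises to a double bond. Counted along the chain, C9, C5, C6, S8, C4 and N7 are six atoms, so the reacting atoms form a ring of six.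

From these structures alone, what could be said about the height of the barrier and the shape of the saddle point? The forecaster reasoned that the phenoxy group on C5 would donate lone-pair density into the allyl fragment. It reasoned that this donation would trim the barrier slightly. It assumed that the cyclic arrangement would carry a small entropy cost because the chain was short. For the lengths, the forecaster reasoned that large sulfur with its long bonds would leave S8-C6 stretched well past a normal single bond. It expected N7-C9 to remain fairly long since nitrogen was small and the new bond would be weakly developed, though the first reason is mistaken: a smaller atom makes shorter bonds. The forecaster judged that the loosening of one bond and the tightening of the other would keep both partial bonds comparable. It concluded that the transition state would be central.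

Now to the calculation, and to the plainest question: is there one saddle point between the two ends? The optimised structure has a single imaginary frequency of 293i cm-1.

What has to be known next is how the two named bonds look there. Take the breaking bond. The path opens with an S8-C6 distance of 1.86 Å at the reactant end of the path, and the saddle point carries an S8-C6 distance of 2.61 Å at the transition state. The forecast of 2.50 Å for S8-C6 turned out 0.11 Å too short, which counts as a hit.

Then the forming bond. The path closes with an N7-C9 distance of 1.43 Å at the product end of the path, and the saddle point carries an N7-C9 distance of 2.11 Å at the transition state. The forecast of 2.25 Å for N7-C9 turned out 0.14 Å too long, which counts as a hit.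

A distance alone leaves open how much of each bond is there, and for that a further measure is needed. By bond order is meant the Wiberg bond order in the IAO basis, by charge the IAO charge. The saddle point has a bond order of 0.34 for N7-C9 at the transition state and a bond order of 0.31 for S8-C6. The bonds of the chain between them stand at a bond order of 1.55 for C4-S8 and a bond order of 1.46 for C6-C5. Beside these come a bond order of 2.36 for N7-C4 and a bond order of 1.36 for C5-C9.

How far has each of the two named bonds come? N7-C9 has covered 34% of the way to its product bond order, and S8-C6 has covered 67% of the way to its product bond order. On average the two forming and breaking bonds stand at 51% of their change in bond order. The blind forecast that the transition state would be central holds: the saddle point is central. At the transition state, N7-C9 is less advanced than S8-C6. Along the path the bonds change in one stage.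

How does the motion over the saddle point divide between the two? N7-C9 makes up 71% of the stretching of the two forming and breaking bonds in the imaginary mode, and S8-C6 makes up 29% of the stretching of the two forming and breaking bonds in the imaginary mode.

And the charges, atom by atom, from the reactant to the saddle point? The calculation sets S8 with a charge of 0.24 e at the reactant end of the path beside S8 with a charge of 0.02 e at the transition state. The methylene end that receives the nitrogen shows C9 with a charge of -0.36 e at the reactant end of the path and C9 with a charge of -0.19 e at the transition state.

Only the energies remain, and they need a convention: unless the sentence names something else, read every energy as free energy (harmonic, 1 M) at B3LYP-D3(BJ)/def2-SVP in the gas phase and every barrier as measured from the reactant at its lowest located minimum. How do the two ends of the step compare? Between them lies a reaction energy of -11.4 kcal/mol between the reactant and the product, each at its lowest located minimum, in free energy (harmonic, 1 M) at B3LYP-D3(BJ)/def2-SVP in the gas phase.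

Does the medium touch the barrier? The barrier, counted from the reactant at its lowest located minimum, moves by 0.5 kcal/mol on the way from the gas phase into the SMD (solvation model based on density) continuum model of acetonitrile, at B3LYP-D3(BJ)/def2-SVP, in electronic energy: the two values count as about the same. The barrier, counted from the reactant at its lowest located minimum, moves by 0.8 kcal/mol on the way from the gas phase into the SMD (solvation model based on density) continuum model of toluene, at B3LYP-D3(BJ)/def2-SVP, in electronic energy: the two values count as about the same.

How firm, then, is the height itself? One value is a barrier of 22.1 kcal/mol above the reactant at its lowest located minimum, in free energy (harmonic, 1 M) at B3LYP/6-31G(d)//B3LYP-D3(BJ)/def2-SVP in the gas phase. Another is a barrier of 25.6 kcal/mol above the reactant at its lowest located minimum, in free energy (harmonic, 1 M) at PBE0-D3(BJ)/def2-TZVP//B3LYP-D3(BJ)/def2-SVP in the gas phase. A third is a barrier of 28.9 kcal/mol above the reactant at its lowest located minimum, in free energy (harmonic, 1 M) at ωB97X-D/6-311+G(d,p)//B3LYP-D3(BJ)/def2-SVP in the gas phase. The last value is a barrier of 21.4 kcal/mol above the reactant at its lowest located minimum, in free energy (harmonic, 1 M) at B3LYP-D3(BJ)/def2-SVP in the gas phase. The blind forecast of 24.0 kcal/mol for the barrier in free energy (harmonic, 1 M) above the reactant at its lowest located minimum at B3LYP-D3(BJ)/def2-SVP in the gas phase turned out 2.6 kcal/mol too high. This step's reaction energy is better taken from ωB97M-V/def2-TZVP, which on the same geometries gives -3.5 kcal/mol in free energy.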